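Which bonds change in `O=[CH:6][CH2:7][C:4](=[O:2])[NH2:5]>>[O:2]=[C:4]=[CH2:7].O=[CH:6][NH2:5]`, and what is the barrier of this step?

N5-C6 has to form, and C7-C6 and C4-N5 have to break. A carbon-nitrogen bond forms, a carbon-carbon bond breaks, a carbon-nitrogen bond breaks and a carbon-carbon single bond becomes a double bond: this step and the other members of its class, steps that start from one molecule, taken from two public data sets and computed anew, share this pattern of bonds. In the steps of one class the same bonds change and the same ones share an atom; the members have at most 10 non-hydrogen atoms.

The single molecule at the start, `[NH2:5][C:4](=[O:2])[CH2:7][CH:6]=O`, is an open chain of three carbons with a carbonyl group at each end, and the drawing holds no ring. C6 is an aldehyde carbon: it bears one hydrogen, a doubly bonded oxygen and C7. C7 is a methylene group with two hydrogens, set between the two carbonyl carbons. C4 is the carbon of a primary amide: it bears the doubly bonded O2 and the amino nitrogen N5, which carries two hydrogens. N5 and C6 are linked through C4 and C7, so the bond to be made joins the two ends of the chain. At the saddle point C4, C7, C6 and N5 form a four-membered ring of reacting atoms, and O2 lies outside it. Two molecules come out of the step. In the ketene `[CH2:7]=[C:4]=[O:2]`, C7-C4 rises to a double bond, and C4 now bears two double bonds, one to C7 and one to O2, and no nitrogen. In the formamide `[NH2:5][CH:6]=O`, C6 now bears N5 in place of C7, beside its hydrogen and its oxygen.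

One level throughout, B3LYP-D3(BJ)/def2-SVP, geometries and harmonic frequencies included; 298.15 K, an ideal gas at 1 atm; in this class one molecule passes through the saddle point; each barrier is taken from the minimum at the reactant end of the path. Three terms lead from the electronic barrier to the free energy of activation: zero-point energy, thermal enthalpy, and minus the temperature times the entropy, each as a change. The electronic barrier of this step, 59.9 kcal/mol, becomes 59.6 kcal/mol in free energy: the correction amounts to -0.3 kcal/mol. 387 of this class's steps give a median correction of -1.9 kcal/mol; their middle four fifths span -3.4 kcal/mol to -0.8 kcal/mol; the step told here lies over that range. On a further step of the class take 1.9 kcal/mol off the electronic barrier and keep a margin of 1.5 kcal/mol: that held in at least four of five counted steps. Tried on this step: 59.9 kcal/mol with 1.9 kcal/mol taken off comes to 58.0 kcal/mol; the calculation gives 59.6 kcal/mol: 1.6 kcal/mol off, outside the margin.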